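Which groups sit on the atoms that react? Take the fluoro member, `F[C:1]1=[CH:8][C@@H:7](c2ccccc2)[N:9]=[N:5][CH2:4]1`, as the model for all four. Each reactant is a six-membered ring with two nitrogen atoms side by side in it. Going round the ring one meets C1, C8, C7, N9, N5 and C4. C7 bears a phenyl group and one hydrogen. C4 is a methylene carbon between N5 and C1. C8 bears one hydrogen and is joined to C1 by a double bond, and N9 is joined to N5 by a double bond. Of the two carbons bound to nitrogen, one therefore carries the phenyl group and the other carries only hydrogens. C1 bears the group that varies.

What happens to this ring? The step of the fluoro member is `F[C:1]1=[CH:8][C@@H:7](c2ccccc2)[N:9]=[N:5][CH2:4]1>>F[C:1](/[CH:8]=[CH:7]/c1ccccc1)=[CH2:4].[N:9]#[N:5]`. Two bonds break in it: C7-N9 and C4-N5. C7-C8 rises to a double bond, C1-C4 rises to a double bond, N5-N9 rises to a triple bond, and C8-C1 drops to a single bond. The two nitrogen atoms leave as `N#N`, and the four ring carbons stay behind in the diene `C=C(F)/C=C/c1ccccc1`, with the phenyl group at one end of the chain.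

What differs from member to member? Only the group on C1. Beside the fluoro member stand the propanoyl member, `CCC(=O)[C:1]1=[CH:8][C@@H:7](c2ccccc2)[N:9]=[N:5][CH2:4]1`, the chloro member, `Cl[C:1]1=[CH:8][C@@H:7](c2ccccc2)[N:9]=[N:5][CH2:4]1`, and the formyl member, `O=C[C:1]1=[CH:8][C@H:7](c2ccccc2)[N:9]=[N:5][CH2:4]1`. C1 itself has no bond to nitrogen. It is bound to C4 and C8, and in the diene it is an inner carbon of the chain. The varied group therefore stands right next to C4, one of the carbons that gives up its nitrogen. As drawn, the members fall into two pairs. In the fluoro and chloro members a halogen atom is bound directly to C1. In the propanoyl and formyl members C1 is bound to a carbonyl carbon, and that carbon bears an ethyl group in the propanoyl member and a hydrogen in the formyl member.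

What should these differences do to the barrier? The forecaster reasoned that a group on C1 able to stabilise the developing diene should lower it. It expected the two carbonyl groups to do this by conjugation. The forecaster pictured the carbonyl lying in the plane of the forming diene, with the growing pi system reaching onward to the oxygen. The forecaster judged that the small formyl group would reach that plane with ease and would give the lowest barrier. The ethyl chain of the propanoyl group was thought to twist the carbonyl slightly out of plane, and that would put this member next. The halogens were expected to be poor at this kind of stabilisation. Chlorine was thought to offer some delocalisation into the forming diene and to weaken the ring bonds by inductive withdrawal. The forecaster thought that fluorine would donate poorly here and would stiffen C1 against the change of its bond angles. It reasoned that chloro would therefore sit below fluoro, with both above the two carbonyl members.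

How high are the barriers, then? Unless something else is named, an energy here is an electronic energy at ωB97M-V/def2-TZVP on geometries from B3LYP-D3(BJ)/def2-SVP in the gas phase, and a barrier is counted from the reactant at its lowest located minimum. The blind forecast that the barriers would rise in the order the formyl member, the propanoyl member, the chloro member and the fluoro member holds as far as the calculation tells them apart: in rising order of the barrier in electronic energy above the reactant at its lowest located minimum at ωB97M-V/def2-TZVP//B3LYP-D3(BJ)/def2-SVP in the gas phase: the formyl member, 8.4 kcal/mol, and the propanoyl member, 8.7 kcal/mol, about the same; the fluoro member, 10.1 kcal/mol, and the chloro member, 10.2 kcal/mol, about the same. The calculation gives a range of 1.8 kcal/mol between the lowest and the highest value of the barrier in electronic energy above the reactant at its lowest located minimum at ωB97M-V/def2-TZVP//B3LYP-D3(BJ)/def2-SVP in the gas phase in the series. Beside it stands a range of 2.8 kcal/mol between the lowest and the highest value of the barrier in electronic energy above the reactant at its lowest located minimum at B3LYP-D3(BJ)/def2-SVP in the gas phase in the series.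

Which other quantity moves along with these barriers? The first candidate is the reaction energy of each member. In rising order of the reaction energy in electronic energy between the separate, relaxed molecules of the two sides at ωB97M-V/def2-TZVP//B3LYP-D3(BJ)/def2-SVP in the gas phase: the fluoro member, -42.8 kcal/mol; the chloro member, -40.8 kcal/mol; the formyl member, -39.1 kcal/mol; the propanoyl member, -36.8 kcal/mol. Does the reaction energy go along with the barrier here? Among the four members, in every pair that differs in both, the lower barrier in electronic energy above the reactant at its lowest located minimum at ωB97M-V/def2-TZVP//B3LYP-D3(BJ)/def2-SVP in the gas phase goes with the higher reaction energy between the separate, relaxed molecules of the two sides.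

The next candidate lies at the saddle point itself. By bond order is meant the Wiberg bond order in the IAO basis, at B3LYP-D3(BJ)/def2-SVP. The bonds that break are C7-N9 and C4-N5, and the question is how far each has come. For C7-N9 the optimised structures have C7-N9 at 1.88 Å at the transition state of the fluoro member and C7-N9 at 1.92 Å at the transition state of the propanoyl member. The other two structures have C7-N9 at 1.91 Å at the transition state of the chloro member and C7-N9 at 1.91 Å at the transition state of the formyl member. In terms of bond order, C7-N9 has covered 40% of the way to its product bond order at the transition state of the fluoro member, and C7-N9 has covered 42% of the way to its product bond order at the transition state of the propanoyl member. For the remaining pair, C7-N9 has covered 42% of the way to its product bond order at the transition state of the chloro member, and C7-N9 has covered 40% of the way to its product bond order at the transition state of the formyl member.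

What of the other breaking bond, C4-N5, the one next to the varied group? In rising order of the share of its change in bond order that C4-N5 has made at the transition state: the formyl member, 18%, and the propanoyl member, 20%, about the same; the chloro member, 26%, and the fluoro member, 28%, about the same. Does the share of C4-N5 go along with the barrier? Among the four members, in every pair that differs in both, the lower barrier in electronic energy above the reactant at its lowest located minimum at ωB97M-V/def2-TZVP//B3LYP-D3(BJ)/def2-SVP in the gas phase goes with the smaller share of its change in bond order that C4-N5 has made at the transition state.

One more view takes the ring's two carbon-nitrogen bonds as a pair. The two breaking bonds have made 29% of their change in bond order on average at the transition state of the formyl member, and the two breaking bonds have made 31% of their change in bond order on average at the transition state of the propanoyl member. For the halogen pair, the two breaking bonds have made 34% of their change in bond order on average at the transition state of the fluoro member, and the two breaking bonds have made 34% of their change in bond order on average at the transition state of the chloro member.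

How evenly does the breaking run across the ring? In rising order of the synchronicity at the transition state: the formyl member, 0.62, and the propanoyl member, 0.66, about the same; the chloro member, 0.77, and the fluoro member, 0.82, about the same.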